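In `F[C:1](=[CH2:6])[N-:8][N+:3]#[C:7]c1ccccc1>>F[C:1]1=[N:8][N:3]=[C:7](c2ccccc2)[CH2:6]1` the bond to be made is C7-C6, no bond breaks, and N8-C1, C7-N3 and C1-C6 change order. The step drawn here, read from left to right, is a 1,5-electrocyclisation of an N-vinyl nitrile imine.

The reactant is one open-chain molecule, and its chain runs from the methylene end C6 through C1, N8 and N3 to C7. C6 bears two hydrogens and is doubly bonded to C1. C1 bears the fluorine atom and has N8 as its third neighbour. N8 carries the formal negative charge and is singly bonded to N3. N3 carries the formal positive charge and is triply bonded to C7. C7 bears the phenyl ring and has no other substituent. The two formal charges stand on neighbouring nitrogen atoms, so the molecule as a whole is neutral. C6 and C7, the two ends of the chain, are not bonded to each other in the reactant.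

Joining these two ends closes the chain on itself. C7-C6 forms between the methylene carbon and the carbon that bears the phenyl ring. C1-C6 drops to a single bond. N8-C1 rises to a double bond. C7-N3, triple as drawn in the reactant, is double as drawn in the product. The link between the two nitrogen atoms is drawn single on both sides of the arrow.

The product is a five-membered ring with no formal charges. C1 still bears the fluorine atom and C7 the phenyl ring, while C6 is now a ring methylene between them.

Counted from the reactant at its lowest located minimum: electronic energies, gas phase, geometries from B3LYP-D3(BJ)/def2-SVP throughout. At B3LYP-D3(BJ)/def2-SVP this step's barrier is 18.4 kcal/mol, at ωB97M-V/def2-TZVP 14.4 kcal/mol: a move by -4.0 kcal/mol. That move has a median of -3.4 kcal/mol in its class (100 steps computed alike) and runs from -4.6 kcal/mol to -2.9 kcal/mol in eight of ten: this step lies inside that span. Add the class's median to a barrier at B3LYP-D3(BJ)/def2-SVP: in eight of ten or more of these steps the sum lay within 1.2 kcal/mol of the barrier at ωB97M-V/def2-TZVP; on a next step of the class allow for as much. For this step the sum is 15.0 kcal/mol and the barrier at ωB97M-V/def2-TZVP 14.4 kcal/mol: 0.6 kcal/mol apart, within the allowance; without the median added the miss is 4.0 kcal/mol; this step is one of the 100 steps counted.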